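`C[C:6]#[CH:3].CC(=O)OC[S:5][OH:9]>>CC(=O)OC[S@@:5](/[CH:3]=[CH:6]/C)=[O:9]`

`C[C:6]#[CH:3].C1CC1[S:5][OH:9]>>C/[CH:6]=[CH:3]/[S@:5](C1CC1)=[O:9]`

The pair shown is made of two reactions of a single class: each time, from left to right as drawn, a syn addition of a sulfenic acid to an alkyne over five centres, giving the vinyl sulfoxide.

The acetoxymethyl member and the cyclopropyl member have the same alkyne on the left-hand side: C3 is the terminal carbon, C6 is the internal one carrying the methyl group, and a triple bond joins them. Its partner each time is a sulfenic acid, where S5 carries O9 and O9 carries H9. The right-hand side of each reaction is one molecule, a vinyl sulfoxide. New on that side: C3-S5 forms and C6-H9 forms. Gone from it: O9-H9 breaks. C6-C3 is drawn double on the right-hand side, and the sulfur-oxygen bond, single on the left-hand side, is drawn double on the right-hand side.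

The one changed group is the substituent on S5. In the acetoxymethyl member, a methylene carbon is bonded to S5, and that carbon carries the oxygen of an acetate ester. In the cyclopropyl member, a ring is bonded to S5 through one of its carbons. That ring has three carbons. On both sides of both reactions, the group stands directly on S5, an atom whose bonds change. The acetate part of the group lies further off, past the methylene carbon.

Reaction energies are ranked with their signs, the more negative being the lower, and not ranked at 1.0 kcal/mol or less apart; for both members the reaction energy is taken between the separate, relaxed molecules of the two sides, right-hand side less left-hand side; structures are not part of the comparison: reactants and products are the gas-phase ones in both media; the level B3LYP-D3(BJ)/def2-SVP and electronic energy are common to the four reaction energies.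

The acetoxymethyl member's reaction energy in the gas phase amounts to -18.9 kcal/mol, the cyclopropyl member's to -26.3 kcal/mol; the difference comes to 7.4 kcal/mol, and the lower value belongs to the cyclopropyl member.

In a conductor-like polarizable continuum model of toluene the acetoxymethyl member shows a reaction energy of -19.3 kcal/mol, the cyclopropyl member one of -25.4 kcal/mol; the difference comes to 6.1 kcal/mol, and the lower value belongs to the cyclopropyl member.

The difference, the cyclopropyl member's reaction energy less the acetoxymethyl member's, is itself a reaction energy: that of a formal exchange, the cyclopropyl member's reaction run forwards and the acetoxymethyl member's run backwards.

The shifts from the gas phase to the conductor-like model of toluene are -0.4 kcal/mol (the acetoxymethyl member) and +0.9 kcal/mol (the cyclopropyl member); with its sign, the difference is -7.4 kcal/mol before and -6.1 kcal/mol after the change, 1.3 kcal/mol apart.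

In this class, where 279 pairs of 200 reactions are counted, the median sizes are 0.6 kcal/mol for the shift of a reaction energy and 0.3 kcal/mol for the change of a difference; in eight pairs out of ten the change stays at 0.5 kcal/mol or less; for the 191 pairs that can be ranked in the gas phase, the ranking in the conductor-like model of toluene is the same in 181, reversed in none and too close to call in 10; this pair is one of the pairs counted for the class.

In the case of one more pair from this class, no correction is applied: the difference in the gas phase is taken over in the conductor-like model of toluene, and eight times out of ten that misses by 0.5 kcal/mol or less; the ranking is kept in 181 of 191 ranked pairs; for a single reaction energy the median shift is 0.6 kcal/mol: at least twice a difference's 0.3 kcal/mol; agreement between the two settings is counted; the accuracy of the continuum model is a separate matter.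

The rule, applied to this pair, misses by 1.3 kcal/mol, outside the 0.5 kcal/mol allowed; and the cyclopropyl member keeps the lower reaction energy from the gas phase to the conductor-like model of toluene.

How often such an estimate holds was counted on some computed cases of the class; for further cases it may hold less often.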